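Which bonds have to be made in `CC(=O)[CH:9]=[N+:4]=[N-:3].Brc1ccc(C[C:1]#[CH:7])cc1>>CC(=O)[C@@H:9]1[N:4]=[N:3][C:1](Cc2ccc(Br)cc2)=[CH:7]1`? Two new ones: C9-C7 and N3-C1. And which have to be broken? Look closely, and you find that none of the drawn bonds breaks outright. What you find are bonds whose drawn order changes. C9-N4 drops to a single bond. C7-C1 is a triple bond on the left and a double bond on the right. Now follow the atoms around. C9 carries the acetyl group and one hydrogen, C1 carries the bromobenzyl group, and C7 carries a hydrogen. In the product C9 is joined to N4, N4 to N3, N3 to C1, C1 to C7 and C7 to C9, so a ring of five atoms closes.

The step drawn here, read from left to right, is a 1,3-dipolar cycloaddition of a diazo compound to an alkyne.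

What does a calculation add to this drawing? It locates a saddle point between the two sides. Here the saddle point and the minima on both sides were optimised at B3LYP-D3(BJ)/def2-SVP, and at the saddle point the reacting atoms form a ring of five atoms. Every other level you meet below is a single point on those geometries. So two questions are open. How high is the barrier for this step? And how far does that number differ from one level to the next?

Unless something else is named, an energy here is an electronic energy at B3LYP-D3(BJ)/def2-SVP in the gas phase and a barrier is counted from the separated molecules.

Take the shifts before the barriers themselves. Begin with the neighbour in name. Going from B3LYP-D3(BJ)/def2-SVP to B3LYP/def2-SVP//B3LYP-D3(BJ)/def2-SVP, in electronic energy in the gas phase, raises the barrier, counted from the separated molecules, by 8.7 kcal/mol. Now keep the basis set and swap the functional. Going from B3LYP-D3(BJ)/def2-SVP to PBE0-D3(BJ)/def2-SVP//B3LYP-D3(BJ)/def2-SVP, in electronic energy in the gas phase, moves the barrier, counted from the separated molecules, by 0.8 kcal/mol: the two values count as about the same. What about the level that swaps both the functional and the basis set? Going from B3LYP-D3(BJ)/def2-SVP to ωB97M-V/def2-TZVP//B3LYP-D3(BJ)/def2-SVP, in electronic energy in the gas phase, raises the barrier, counted from the separated molecules, by 3.8 kcal/mol.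

And the barriers themselves, in the same order? Keeping the structures of the saddle point and of the minima on both sides as B3LYP-D3(BJ)/def2-SVP gave them, the barrier in electronic energy above the separated molecules in the gas phase is 13.0 kcal/mol at B3LYP-D3(BJ)/def2-SVP, 21.7 kcal/mol at B3LYP/def2-SVP, 12.2 kcal/mol at PBE0-D3(BJ)/def2-SVP and 16.8 kcal/mol at ωB97M-V/def2-TZVP.

Now the reaction energies, in the same order of levels, beginning with the geometry's own. The calculation gives the step a reaction energy of -48.7 kcal/mol at B3LYP-D3(BJ)/def2-SVP in the gas phase, in electronic energy, between the separate, relaxed molecules of the two sides. Then comes a reaction energy of -41.4 kcal/mol at B3LYP/def2-SVP//B3LYP-D3(BJ)/def2-SVP in the gas phase, in electronic energy, between the separate, relaxed molecules of the two sides. Next stands a reaction energy of -57.4 kcal/mol at PBE0-D3(BJ)/def2-SVP//B3LYP-D3(BJ)/def2-SVP in the gas phase, in electronic energy, between the separate, relaxed molecules of the two sides. The last entry for you to note is a reaction energy of -51.0 kcal/mol at ωB97M-V/def2-TZVP//B3LYP-D3(BJ)/def2-SVP in the gas phase, in electronic energy, between the separate, relaxed molecules of the two sides.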